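One rhodium centre carries every change in this step: `[Rh+2:1]<-1<-2<-3<-4([O:3]C(C)=[O:2])(<-[n:4]5cc(cnc5-c5[cH:6]cco5)C(Nc5ccc(-c6ccccc6)cn5)=O)<-[cH]5[cH]1[cH-]2[cH]4[cH]53>>[Rh+2:1]<-1<-2<-3<-4<-5(<-[cH]6[cH]1[cH]2[cH-]4[cH]63)(<-[O:3]=C([OH:2])C)[c:6]1ccoc1-c1ncc(C(=O)Nc2ccc(cn2)-c2ccccc2)c[n:4]51`. As drawn, Rh1-C6 and H6-O2 form, and C6-H6 breaks. What happens here is a carbon-hydrogen cleavage at rhodium in which a bound carboxylate takes the hydrogen. In the starting complex Rh1 carries cyclopentadienyl and acetate, and another partner stands beside them: N4 of a pyrimidine ring, whose neighbouring carbon bears a furan ring with C6 next to that junction. An amide on the pyrimidine leads out to a pyridine ring with a phenyl group, outside the atoms that move. Energies and coordinates rest on the neural network potential OrbMol v2. H6 leaves the furan ring and ends on O2, which turns the acetate into acetic acid, still held on the metal through O3. A ring forms in the final form through Rh1, N4, the pyrimidine carbon, the furan carbon and C6, with cyclopentadienyl still in place.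

How near does C6 stand to Rh1 in the starting form, and what line does H6 follow on its way to O2? At the start C6 touches Rh1, though the drawing shows no bond. Rh1-C6 moves from 2.48 Å in the starting form to 2.19 Å at the top of the barrier and to 2.02 Å in the final form. C6-H6 is 1.08 Å in the starting form and 1.29 Å at the top of the barrier, and H6-O2 is 1.36 Å at the top of the barrier and 0.98 Å in the final form. The angle C6-H6-O2 measures 170° at the top of the barrier. Does the new ring already take its shape at the top of the barrier? At the top of the barrier the angle N4-Rh1-C6 is 79°, in the final form 79°. How does O3 sit on the metal as the carbon arrives? Rh1-O3 moves from 2.03 Å in the starting form to 2.06 Å at the top of the barrier and to 2.14 Å in the final form. The angle O3-Rh1-C6 measures 99° at the top of the barrier.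

OrbMol v2 imitates ωB97M-V/def2-TZVPD, and a small network taught at that level on like steps corrected its electronic energies. The system is a singly charged cation, taken without a counterion. Gas-phase electronic energy is meant, measured from the starting minimum. The step passes over an 8.0 kcal/mol barrier. One initial conformer stands behind the barrier. Counted from the start, the final form is 11.7 kcal/mol lower, which leaves 19.7 kcal/mol for the reverse step. Cautions frame these figures. The start is the form with one arm of the carboxylate free, and the cost of reaching it from the chelate is left out. Zero-point energy is missing from the electronic energies, while a hydrogen moves in this step.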